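Exam question: for the reaction `Fc1c(F)c(F)c([N:1]=[N+:5]=[N-:6])c(F)c1F.CC(=O)N[C:3](C)=[CH2:2]>>CC(=O)N[C@@:3]1(C)[N:6]=[N:5][N:1](c2c(F)c(F)c(F)c(F)c2F)[CH2:2]1`, which bonds change, where on the path does the transition state lie, and how high is the barrier?

The bonds change in a ring of five atoms: N1, N5 and N6 of the azide chain, with C2 and C3 of the alkene. In `[N-:6]=[N+:5]=[N:1]c1c(F)c(F)c(F)c(F)c1F` the three nitrogens form an unbranched chain. N1 carries the pentafluorophenyl ring, N5 carries the formal positive charge, and the terminal atom N6 carries the formal negative charge. In `[CH2:2]=[C:3](C)NC(C)=O` the double bond joins C2 and C3. C2 is a methylene end, and C3 bears a methyl group and the nitrogen of the acetamide group.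

Reading the labels across the arrow, two bonds form, N1-C2 and N6-C3, and these close the ring. C2-C3 drops to a single bond, and N1-N5 drops to a single bond. The drawn product `CC(=O)N[C@:3]1(C)[CH2:2][N:1](c2c(F)c(F)c(F)c(F)c2F)[N:5]=[N:6]1` holds a five-membered ring of three nitrogens in a row and two carbons. In it, N5 and N6 are joined by a double bond, the formal charges are gone, and C3 is a stereocentre with four different groups on it.

As drawn, from left to right, this step is a 1,3-dipolar cycloaddition of an azide to an alkene.

For all the numbers that come next, unless the sentence names something else, read every energy as electronic energy at B3LYP-D3(BJ)/def2-SVP in the gas phase and every barrier as measured from the complex of the two partners. Bond orders need a convention too: the charges are IAO charges and the bond orders are of Wiberg's kind, in the IAO basis.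

Where does the transition state lie? 41% of the stretch of the path in which the bonds change lies before the transition state. Look at N1-C2 and N6-C3 at this point: at 41% of the stretch of the path in which the bonds change, the electronic energy at B3LYP-D3(BJ)/def2-SVP in the gas phase is 23.1 kcal/mol above the complex of the two partners, with N1-C2 at 2.09 Å (bond order 0.36), N6-C3 at 2.17 Å (0.33).

How far have the bond changes come there? Judged by how far the bond changes have come at the transition state, 36% on average (under 40% early, over 60% late), the transition state is early; the per cent of the stretch says where it lies on the way, which is another measure.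

How high is the barrier? The calculation gives a 23.1 kcal/mol barrier above the complex of the two partners, in electronic energy at B3LYP-D3(BJ)/def2-SVP in the gas phase. Beside it stands a 26.8 kcal/mol barrier above the complex of the two partners, in electronic energy at ωB97M-V/def2-TZVP//B3LYP-D3(BJ)/def2-SVP in the gas phase.

The path has a single stage.

Turn then to N1-C2 and N6-C3 once more: at 96% of the stretch of the path in which the bonds change, the electronic energy at B3LYP-D3(BJ)/def2-SVP in the gas phase is 5.4 kcal/mol below the complex of the two partners, with N1-C2 at 1.54 Å (bond order 0.91), N6-C3 at 1.64 Å (0.85).

From the point at 96% of that stretch the energy has 9.4 kcal/mol yet to fall to the minimum at the product end of the path. The step has a -14.8 kcal/mol reaction energy between the minima at the two ends of the path, in electronic energy at B3LYP-D3(BJ)/def2-SVP in the gas phase. B3LYP-D3(BJ)/def2-SVP puts this step's reaction energy too high: on the same geometries ωB97M-V/def2-TZVP gives -22.7 kcal/mol.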